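`CC[C@@:7]1(c2ccc(Br)cc2)[CH2:1][C:8](=O)[O:4]1`

An ethyl group and a para-bromophenyl group sit on C7 in the reaction `CC[C@@:7]1(c2ccc(Br)cc2)[CH2:1][C:8](=O)[O:4]1>>CC[C:7](c1ccc(Br)cc1)=[CH2:1].O=[C:8]=[O:4]`.

As drawn, from left to right, this step is a loss of carbon dioxide from a beta-lactone ([2+2] cycloreversion to an alkene).

What is the reactant? It is one neutral molecule built around a four-membered lactone ring. The ring runs C7, C1, C8, O4 and back to C7.

What does each ring atom carry? C7 is a fully substituted carbon with four different neighbours: the ethyl group, the aryl ring, C1 and O4. It is drawn as a single stereocentre. C1 is a methylene carbon with two hydrogens and no further group. C8 is the carbonyl carbon of the lactone: it bears the oxygen outside the ring, and it has no hydrogen. O4 is the ring oxygen, joined to C7 and to C8. The bromine stands on the aryl carbon opposite the one attached to C7, away from the ring atoms.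

Which bonds change? Two ring bonds break, C1-C8 and C7-O4, and these two lie opposite each other in the ring. C1-C7 rises to a double bond. O4-C8 rises to a double bond. The bonds from C7 to the ethyl group and to the aryl ring stay as drawn, and so does the carbon-bromine bond.

What comes out of the ring? Two molecules leave it. In `[CH2:1]=[C:7](CC)c1ccc(Br)cc1`, C1 is a methylene end of a new alkene, and C7 is a flat alkene carbon that holds the ethyl group and the aryl ring. In `O=[C:8]=[O:4]`, C8 stands between two oxygens, with a double bond to each.

Barriers from the reactant at its lowest located minimum, in electronic energy, in the gas phase, on geometries optimised at B3LYP-D3(BJ)/def2-SVP.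

32.6 kcal/mol at B3LYP/def2-SVP, 31.8 kcal/mol at B3LYP-D3(BJ)/def2-SVP: this step's barrier moves by -0.8 kcal/mol between the two. The class's own record, 166 steps computed alike: a median move of -0.8 kcal/mol, eight of ten from -1.3 kcal/mol to -0.5 kcal/mol: this step lies inside that span. What to allow for on a next step of this class computed alike: 0.5 kcal/mol around the barrier at B3LYP/def2-SVP with the class's median added, as in eight of ten or more of these steps. For this step too the sum came within the allowance: 31.8 kcal/mol, 0.0 kcal/mol from its barrier at B3LYP-D3(BJ)/def2-SVP.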